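Start with what sits where in `C[C@@H:1]([O:3]O)[C@@H:5](C)[NH2:7]>>C[C@H:1]([NH2:7])[C@H:5](C)[O:3]O`: two neighbouring carbons, C1 and C5, each with one methyl group and one hydrogen; C1 also bears a hydroperoxy group through O3, and C5 bears an amino group through N7. In this step a carbon-nitrogen bond forms, a carbon-oxygen bond forms, a carbon-nitrogen bond breaks and a carbon-oxygen bond breaks; the steps of its class, steps that start from one molecule, taken from two public data sets and computed anew, all share this pattern of bonds between the same elements. Of a structure only the changing bonds, and which of them have an atom in common, decide on membership; 9 non-hydrogen atoms is the largest member's size. The reactant is one molecule with no ring and no formal charge, a four-carbon chain with C1 and C5 as its two inner atoms and a methyl group at each end. C1 and C5 each carry four different groups as drawn. O3 is bonded to C1 and to a second oxygen, and that second oxygen carries the hydrogen of the group. N7 is bonded to C5 and carries two hydrogens. The reacting atoms are C1, O3, C5 and N7. Two bonds break: C1-O3 breaks and C5-N7 breaks. At the saddle point C1, O3, C5 and N7 form a ring of four atoms. New in the product: C1-N7 forms, putting the amino group on C1, and C5-O3 forms, putting the hydroperoxy group on C5. The two barriers are taken from the minimum at the reactant end of the path; one level serves throughout, B3LYP-D3(BJ)/def2-SVP in the gas phase, for geometries and harmonic frequencies too; in this class one molecule passes through the saddle point. Zero-point energy is what a molecule's vibrations keep at absolute zero; a barrier takes in its change from starting point to saddle point. The electronic barrier of this step, 76.8 kcal/mol, becomes 73.7 kcal/mol with zero-point energy: the correction amounts to -3.1 kcal/mol. Among 104 steps of this class the correction runs from -4.6 kcal/mol to -2.8 kcal/mol in four cases of five, with -4.0 kcal/mol as its median; the step told here lies inside that range. A margin of 1.2 kcal/mol around the electronic barrier less 4.0 kcal/mol took in at least four in five of these steps: keep it for a further step. Checked on this step itself: 72.8 kcal/mol from the rule, 73.7 kcal/mol from the calculation, a distance of 0.9 kcal/mol, inside the margin.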